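Which groups sit at the reacting atoms, and what does each side hold? The left side holds two molecules, `C[N:6]=[C:4]=Nc1cccc(F)c1` and `C[C:5](=[O:8])[OH:3]`, and the right side holds one, `C[NH:6]/[C:4](=N/c1cccc(F)c1)[O:8][C:5](C)=[O:3]`. As drawn, from left to right, this step is an addition of a carboxylic acid to a carbodiimide over a ring of six, giving the O-acylisourea.

What is on the left? The first molecule is a carbodiimide with C4 as its central carbon, doubly bound to N6. N6 carries a methyl group. The other nitrogen on C4 carries a phenyl ring, with fluorine meta to that nitrogen. The second molecule is acetic acid: C5 carries a methyl group, O8 is its carbonyl oxygen, and O3 is its hydroxyl oxygen, bound to H3.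

Which bonds are new on the right? Two bonds form. N6-H3 forms, which gives N6 a hydrogen beside its methyl group. C4-O8 forms, and this new bond joins the two molecules through the former carbonyl oxygen of the acid.

Which bond is gone? O3-H3 breaks, and O3 carries no hydrogen on the right side.

What becomes of the bonds between atoms that stay joined? N6-C4 drops to a single bond. O8-C5 drops to a single bond as well, while C5-O3 rises to a double bond.

What is the right-side molecule, then? Its acetyl group, C5 with the methyl group, has O3 as its carbonyl oxygen and is held on C4 through O8.

For both reaction energies the reactant side's energy is taken off the product side's: a difference between the separate, relaxed molecules of the two sides; in this class two molecules become one; everything here is at B3LYP-D3(BJ)/def2-SVP in the gas phase, the geometries and harmonic frequencies too; 298.15 K, every species an ideal gas at 1 atm. The electronic reaction energy of this step, -21.5 kcal/mol, becomes -6.0 kcal/mol in free energy: the correction amounts to +15.5 kcal/mol. +13.5 kcal/mol is the entropy term by itself: two freely moving molecules have become one, which trades translation and rotation for vibration; the remaining +2.0 kcal/mol of the correction comes from zero-point energy and thermal enthalpy.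

For the 22,021 computed steps of whatever class in which two molecules become one, the largest with 28 non-hydrogen atoms, the correction has a median of +18.1 kcal/mol, and four in five lie between +16.1 kcal/mol and +19.7 kcal/mol; so a step of no known class is estimated by its electronic reaction energy plus 18.1 kcal/mol, with 2.0 kcal/mol as the margin. That count is mostly of cycloadditions, though, and a whole class of any kind can lie outside its margin, often at about 15 kcal/mol. Among 49 counted steps of this class the median correction is +15.1 kcal/mol; +14.5 kcal/mol to +16.5 kcal/mol holds four in five; this step lies inside that range. On a further step of the class the estimate of the reaction energy in free energy is its electronic reaction energy plus 15.1 kcal/mol, give or take 1.4 kcal/mol, as far as that range reaches from the median; such a margin covers the correction alone and says nothing of how accurate either reaction energy is.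

This step by the coarser rule: -3.4 kcal/mol, against -6.0 kcal/mol from the calculation, a gap of 2.6 kcal/mol, outside that rule's margin of 2.0 kcal/mol. By the class's median, -21.5 kcal/mol plus 15.1 kcal/mol, the estimate for this step is -6.4 kcal/mol: a gap of 0.4 kcal/mol to the computed -6.0 kcal/mol, inside the class's margin of 1.4 kcal/mol; of the two the class's rule lands nearer.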